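The bonds to break and make can be read off the labels in `C[C@H:9]1[C:6](=O)[CH:5]=[C:1]1c1ccccc1F>>C/[CH:9]=[C:1](/c1ccccc1F)[CH:5]=[C:6]=O`: C6-C9 breaks, C1-C9 rises to a double bond, C6-C5 rises to a double bond, and C5-C1 drops to a single bond. As drawn, from left to right, this step is an electrocyclic ring opening of a cyclobutenone to a vinylketene.

The left-hand structure holds a four-membered ring. Its ring atoms are C1, C5, C6 and C9. C6 carries the carbonyl oxygen, C5 carries one hydrogen, C1 carries the fluorophenyl group, and C9 carries a methyl group and one hydrogen. The right-hand structure has the same atoms as an open chain: the methyl group on C9, C9 double-bonded to C1, C1 joined to C5, and C5 double-bonded to C6, which keeps its oxygen. Count the neighbours and the job is clear. C6 starts with three neighbours, C5, C9 and oxygen, and ends with two. C9 starts with four and ends with three. C9 is a stereocentre as drawn on the left, and on the right it is one end of a double bond drawn with a set geometry. The fluorophenyl group stays on C1 throughout, and the hydrogen stays on C5.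

Three things matter to me when I plan around this step: how high the climb is, where its top lies, and how the two ends of the path compare. For the numbers that come, the level is B3LYP-D3(BJ)/def2-SVP in the gas phase and the energies are given in electronic energy, unless something else is named; a barrier is counted from the minimum at the reactant end of the path. For the bonds, bond orders are Wiberg bond orders in the IAO basis and charges are IAO charges.

Along the path the bonds change in one stage. The bond to watch is C6-C9, the one bond that breaks. At 24% of the stretch of the path in which the bonds change the electronic energy at B3LYP-D3(BJ)/def2-SVP in the gas phase is 20.6 kcal/mol above the minimum at the reactant end of the path, with C6-C9 at 1.84 Å (bond order 0.72). At what point on the way is C6-C9 through the middle of its change? C6-C9 reaches half of its change at 47% of the stretch of the path in which the bonds change. Where does the transition state lie? The transition state comes at 54% of that stretch. Is it early, central or late by bond change? Judged by how far the bond change has come at the transition state, 59% (under 40% early, over 60% late), the transition state is central; the per cent of the stretch says where it lies on the way, which is another measure. How high is it? The calculation gives a barrier of 29.6 kcal/mol in electronic energy above the minimum at the reactant end of the path at B3LYP-D3(BJ)/def2-SVP in the gas phase. Beside that stands a barrier of 32.3 kcal/mol in electronic energy above the minimum at the reactant end of the path at ωB97M-V/def2-TZVP//B3LYP-D3(BJ)/def2-SVP in the gas phase.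

Now C6-C9 again, on the other side of the transition state. At 74% of the stretch of the path in which the bonds change the electronic energy at B3LYP-D3(BJ)/def2-SVP in the gas phase is 26.0 kcal/mol above the minimum at the reactant end of the path, with C6-C9 at 2.30 Å (bond order 0.21). At 74% of that stretch the path is not yet at its end: the energy there lies 24.0 kcal/mol above the minimum at the product end of the path. The calculation finds a 2.0 kcal/mol reaction energy in electronic energy between the minima at the two ends of the path at B3LYP-D3(BJ)/def2-SVP in the gas phase.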